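Which bonds change in this step, and how far does its barrier depend on the kind of calculation?

The place to begin is the groups on and next to the reacting atoms, so here is the step as drawn: `COC(=O)[C:5]1=[C:6](c2ccc(C#N)cc2)[N:10](C)[C:3](=[O:4])[C:8]1=[O:1]>>COC(=O)[C:5](/[C:6](c1ccc(C#N)cc1)=[N:10]/C)=[C:8]=[O:1].[C-:3]#[O+:4]`. The step drawn here, read from left to right, is a loss of carbon monoxide from a pyrrole-2,3-dione to an imidoylketene.

The dione ring of the reactant has five atoms, four carbons and one nitrogen. N10 bears a methyl group and is bonded to C3 and C6 in the ring. C3 carries O4 as a carbonyl oxygen, and its neighbour C8 carries O1 in the same way, so two carbonyl carbons stand side by side. C5 and C6 share the carbon-carbon double bond of the ring. C5 bears a methyl ester group, and C6 bears a phenyl ring with a cyano group in the para position. These two substituents stand at the two ends of that double bond.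

Now to the changes. C3 has two bonds inside the ring, and both are lost: N10-C3 breaks and C3-C8 breaks. C3 and O4 leave as carbon monoxide, `[C-:3]#[O+:4]`, and C3-O4 is drawn there as a triple bond, where the reactant has a double bond. In the same step, N10-C6 rises to a double bond, C5-C6 drops to a single bond, and C8-C5 rises to a double bond. The other product, `C/[N:10]=[C:6](/[C:5](=[C:8]=[O:1])C(=O)OC)c1ccc(C#N)cc1`, has lost the five-membered ring. It holds an imine unit at C6 and N10 and a ketene unit at C5, C8 and O1.

The geometries come from B3LYP-D3(BJ)/def2-SVP; the barriers, electronic energies in the gas phase, count from the reactant at its lowest located minimum. -0.8 kcal/mol: by so much this step's barrier moves from B3LYP/def2-SVP, 45.6 kcal/mol, to B3LYP-D3(BJ)/def2-SVP, 44.8 kcal/mol. In its class, 125 steps computed alike, the same change comes to -0.6 kcal/mol in the median and to between -1.1 kcal/mol and -0.2 kcal/mol in eight of ten: this step lies inside that span. What to allow for on a next step of this class computed alike: 0.5 kcal/mol around the barrier at B3LYP/def2-SVP with the class's median added, as in eight of ten or more of these steps. For this step too the sum came within the allowance: 45.0 kcal/mol, 0.2 kcal/mol from its barrier at B3LYP-D3(BJ)/def2-SVP; with nothing added the two barriers lie 0.8 kcal/mol apart; this step is one of the 125 steps counted.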